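In `[CH:5]#[N+:6][O-:2]` the carbon C5 carries one hydrogen and is joined through N6 to the terminal oxygen O2, which bears the formal negative charge. In `CO/[CH:1]=[CH:9]/C=O` the alkene carbon C1 carries a methoxy group and its neighbour C9 carries an aldehyde group. The two new bonds C5-C1 and O2-C9 close the ring of `CO[C@@H:1]1[CH:5]=[N:6][O:2][C@H:9]1C=O`, C5-N6 drops from a triple to a double bond, and C1-C9 drops to a single bond. At the transition state the reacting atoms form a ring of five atoms, with the aldehyde carbonyl group s-cis to the reacting C1-C9 double bond.

The forecaster reasoned that the methoxy group and the aldehyde group bias the alkene from its two ends, and it thought that this bias should ease the addition compared with a plain alkene. It expected the distortion of both partners still to cost something. For the reaction energy the forecaster argued that two pi bonds would be traded for two sigma bonds in a stable ring, and it expected the gain to be tempered by the lost conjugation of the alkene with its two groups.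

For all that follows, energies are given in electronic energy at ωB97M-V/def2-TZVP//B3LYP-D3(BJ)/def2-SVP in the gas phase, unless something else is named, and a barrier is counted from the separated molecules. The saddle point stands at a barrier of 19.2 kcal/mol in electronic energy above the separated molecules at ωB97M-V/def2-TZVP//B3LYP-D3(BJ)/def2-SVP in the gas phase. On the height of this climb: the blind forecast of 13.0 kcal/mol for the barrier in electronic energy above the separated molecules at ωB97M-V/def2-TZVP//B3LYP-D3(BJ)/def2-SVP in the gas phase lies 6.2 kcal/mol under the calculated value. The product side closes with a -36.5 kcal/mol reaction energy in electronic energy between the separate, relaxed molecules of the two sides at ωB97M-V/def2-TZVP//B3LYP-D3(BJ)/def2-SVP in the gas phase. The blind forecast of -45.0 kcal/mol for the reaction energy in electronic energy between the separate, relaxed molecules of the two sides at ωB97M-V/def2-TZVP//B3LYP-D3(BJ)/def2-SVP in the gas phase lies 8.5 kcal/mol under the calculated value.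

The same saddle point carries other numbers once the kind of energy changes. With vibrations at their ground level, going from electronic energy to electronic energy with zero-point energy at B3LYP-D3(BJ)/def2-SVP in the gas phase raises the barrier, counted from the separated molecules, by 1.2 kcal/mol. Next, going from electronic energy to enthalpy at B3LYP-D3(BJ)/def2-SVP in the gas phase moves the barrier, counted from the separated molecules, by 0.2 kcal/mol, which counts as about the same. For the free energy, going from electronic energy to free energy (harmonic, 1 atm) at B3LYP-D3(BJ)/def2-SVP in the gas phase raises the barrier, counted from the separated molecules, by 12.2 kcal/mol. With the other treatment of low modes, going from electronic energy to free energy (low modes after Grimme, 1 atm) at B3LYP-D3(BJ)/def2-SVP in the gas phase raises the barrier, counted from the separated molecules, by 12.5 kcal/mol. The standard state of a free energy for dissolved species is a fixed reference concentration of one mole per litre in place of a reference pressure. In that standard state the calculation yields a barrier of 29.6 kcal/mol in free energy (harmonic, 1 M) above the separated molecules at ωB97M-V/def2-TZVP//B3LYP-D3(BJ)/def2-SVP in the gas phase.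

The starting point of the count is the remaining choice. The two partners form a complex on their way to the saddle point, and from it the step has a barrier of 22.0 kcal/mol in electronic energy above the complex of the two partners at ωB97M-V/def2-TZVP//B3LYP-D3(BJ)/def2-SVP in the gas phase. At the level of the geometry, counted from the complex of the two partners the barrier in electronic energy at B3LYP-D3(BJ)/def2-SVP in the gas phase is 4.4 kcal/mol higher than counted from the separated molecules. The depth of the complex is no sharp number here: in a double-zeta basis close partners borrow each other's basis functions, and that lowers both the complex and the transition state by a few kcal/mol against the separated molecules.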